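In `C[Si](C)(C)[C@:10]12[CH:1]=[CH:4][C@H:5]([O:9][C:8]1=O)[C:6](C(F)F)=[CH:3]2>>C[Si](C)(C)[c:10]1[cH:1][cH:4][cH:5][c:6](C(F)F)[cH:3]1.O=[C:8]=[O:9]` two bonds have to break, C10-C8 and C5-O9, and no bond between previously unbonded atoms forms. The reactant is a cyclic ester built on a ring of the carbon atoms C10, C1, C4, C5, C6 and C3. C10 and C5 are also joined through the carbonyl carbon C8 and the oxygen O9, which make up the ester link. C10 has no hydrogen: it carries the trimethylsilyl group and is bonded to C1, C3 and C8. C5 carries one hydrogen and is bonded to C4, C6 and O9. The ring holds two double bonds, one between C1 and C4 and the other between C3 and C6. C6 stands next to C5 and carries the difluoromethyl group, while C3 stands between C6 and C10 and bears one hydrogen. As C10-C8 breaks, C10 gives up the carbonyl carbon, and as C5-O9 breaks, C5 gives up the oxygen. C8 leaves with both of its oxygen atoms as carbon dioxide, in which C8-O9 rises to a double bond. The carbon ring left behind is a benzene ring, and C10 and C5 now each have two ring neighbours and one further atom: silicon at C10, hydrogen at C5.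

As drawn, this reaction is a retro-Diels-Alder loss of carbon dioxide from the bicyclic adduct of a 2-pyrone and an alkyne; a card (a summary in numbers, counted over reactions of one class) of that class is counted over 30 such reactions that we have computed ourselves; they all start from the adduct of a 2-pyrone with one group at position 3, and a terminal alkyne; in all they have 16 to 22 non-hydrogen atoms. Electronic energies throughout, at ωB97M-V/def2-TZVP//B3LYP-D3(BJ)/def2-SVP in the gas phase; barriers are measured from the minimum at the reactant end of the path. The barriers on the card centre on a median of 18.9 kcal/mol and, for eight of ten, stay between 17.3 kcal/mol and 20.0 kcal/mol. How far the median of the others carries as an estimate, the members show: left out in turn and given it, they are missed by 0.7 kcal/mol on the mean; for 97% of them it lies within two kcal/mol. Estimated from the other members alone, this reaction's barrier is 18.8 kcal/mol. Calculated, this reaction's barrier is 19.2 kcal/mol. The range of eight in ten of the card's barriers has this one inside it. 0.4 kcal/mol too low: so the estimate came out, a miss smaller than the card's mean error of 0.7 kcal/mol. At the saddle point, for C10-C8 the card's middle eight tenths run from 1.76 Å to 1.84 Å, the card's estimate is 1.79 Å, the calculated length 1.77 Å; for C5-O9 the card's middle eight tenths run from 1.86 Å to 1.92 Å, the card's estimate is 1.90 Å, the calculated length 1.91 Å.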